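A: In `[O:1]=[C:4](/[CH:5]=[CH:8]\[O:3][SiH3:7])c1cccnc1`, C4 carries the pyridine ring and the carbonyl oxygen O1. C5 is the alkene carbon next to C4, and C8 is the other alkene carbon. C8 bears O3, and O3 bears the silyl group with its silicon Si7, which has three hydrogens.

B: And the whole step as drawn?

A: It is `c1cncc([C:4](=[O:1])/[CH:5]=[CH:8]\[O:3][SiH3:7])c1>>c1cncc(/[C:4]([O:1][SiH3:7])=[CH:5]/[CH:8]=[O:3])c1`. Si7 moves from one oxygen to the other: the O1-Si7 bond forms and the O3-Si7 bond breaks. In the drawing, C4-C5 and C8-O3 each rise to a double bond, while O1-C4 and C5-C8 each drop to a single bond.

A: As drawn, from left to right, this step is a 1,5-shift of a silyl group between the two oxygens of a silyl enol ether of a 1,3-dicarbonyl compound.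

B: What would one expect from the structures alone?

A: The forecaster reasoned that silicon could expand its coordination and sit between both oxygens. It reasoned that the path would then run as one event, with no intermediate. The forecaster expected the bond to O1 to form at the same rate as the bond to O3 was lost. The two ends should be of comparable energy, and that should place the transition state midway between them. The forecaster guessed a figure for the barrier from the unsubstituted silyl group and the hypervalent silicon.

B: Then let us follow the path. Which atoms do we watch?

A: Si7 and its two oxygens. Barriers are counted from the minimum at the reactant end of the path; unless something else is named they are given in electronic energy, in the gas phase, at B3LYP-D3(BJ)/def2-SVP. By bond order is meant the Wiberg bond order in the IAO basis, by charge the IAO charge. Starting with Si7, at 1% of the stretch of the path in which the bonds change the electronic energy at B3LYP-D3(BJ)/def2-SVP in the gas phase is 0.3 kcal/mol above the minimum at the reactant end of the path, with O1-Si7 at 2.36 Å (bond order 0.16), O3-Si7 at 1.74 Å (0.68).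

B: Where does the transition state lie?

A: The transition state lies at 57% of the stretch of the path in which the bonds change. On its position, the blind forecast that the transition state would be central holds: judged by how far the bond changes have come at the transition state, 50% on average (under 40% early, over 60% late), the transition state is central; the per cent of the stretch says where it lies on the way, which is another measure.

B: How high is it?

A: The calculation gives a barrier in electronic energy above the minimum at the reactant end of the path at ωB97M-V/def2-TZVP//B3LYP-D3(BJ)/def2-SVP in the gas phase that comes to 5.9 kcal/mol. Beside it stands a barrier in electronic energy above the minimum at the reactant end of the path at B3LYP-D3(BJ)/def2-SVP in the gas phase that comes to 5.7 kcal/mol. The blind forecast of 22.0 kcal/mol for the barrier in electronic energy above the minimum at the reactant end of the path at B3LYP-D3(BJ)/def2-SVP in the gas phase came out 16.3 kcal/mol too high.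

B: What is the sequence of the two bonds at silicon?

A: O1-Si7 reaches half of its change at 49% of the stretch of the path in which the bonds change. O3-Si7 reaches half of its change at 65% of that stretch. The blind forecast that the two bonds would change together along the path has the numbers leaning against it: they put O1-Si7 ahead, though not by enough on every measure for a firm call.

B: And what do O1 and O3 look like toward the close of the stretch?

A: Once more at Si7, at 98% of the stretch of the path in which the bonds change the electronic energy at B3LYP-D3(BJ)/def2-SVP in the gas phase is 1.2 kcal/mol above the minimum at the reactant end of the path, with O1-Si7 at 1.74 Å (bond order 0.67), O3-Si7 at 2.31 Å (0.19). Next comes a 1.0 kcal/mol reaction energy in electronic energy between the minima at the two ends of the path at B3LYP-D3(BJ)/def2-SVP in the gas phase.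

B: How many stages does the path have?

A: The blind forecast that the path would run in one stage holds: the path runs in one stage.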